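As drawn in `CCOC(=O)[C:9](/[CH:5]=[CH:3]/COC[CH:8]=[CH2:7])=[CH2:2]>>CCOC(=O)[C:9]1=[CH:5][C@@H:3]2COC[C@@H:8]2[CH2:7][CH2:2]1`, an ester group sits on C9, between the terminal methylene C2 and C5, and an ether oxygen links C3 and C8 through one methylene group on each side. The step drawn here, read from left to right, is an intramolecular Diels-Alder reaction. C3-C8 and C2-C7 form as new bonds. C5-C9 rises to a double bond, while C3-C5, C9-C2 and C8-C7 each drop to a single bond. The product holds a six-membered carbocycle fused to a five-membered ring that contains the ether oxygen. At the saddle point the ring fusion is cis.

From the structures alone, one would expect the diene to pay a small price for reaching a planar arrangement. The forecaster reasoned that the ester group would give only a modest electronic push, since the alkene at C7 and C8 is unactivated. It expected the short tether to cost something in the approach and to repay that through proximity, so that the barrier should lie a little beneath that of a comparable intermolecular case. For the overall energy, the forecaster reasoned that trading two pi bonds for two sigma bonds should be strongly favourable. It expected the ester conjugation of the remaining double bond to help, and it expected the fused five-membered ring to take some of that back.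

Unless something else is named, barriers are counted from the reactant at its lowest located minimum and given in electronic energy, in the gas phase, at ωB97M-V/def2-TZVP//B3LYP-D3(BJ)/def2-SVP. The calculation gives a 21.0 kcal/mol barrier in electronic energy above the reactant at its lowest located minimum at ωB97M-V/def2-TZVP//B3LYP-D3(BJ)/def2-SVP in the gas phase. The blind forecast of 24.0 kcal/mol for the barrier in electronic energy above the reactant at its lowest located minimum at ωB97M-V/def2-TZVP//B3LYP-D3(BJ)/def2-SVP in the gas phase proved 3.0 kcal/mol too high.

One saddle point can carry several such numbers. Level after level on the same structures (the saddle point and the minima on both sides, from B3LYP-D3(BJ)/def2-SVP), the barrier in electronic energy above the reactant at its lowest located minimum in the gas phase reads 16.6 kcal/mol at B3LYP-D3(BJ)/def2-SVP, 20.8 kcal/mol at ωB97X-D/6-311+G(d,p), 20.2 kcal/mol at ωB97X-D/def2-SVP, 21.6 kcal/mol at ωB97X-D/def2-TZVP and 21.0 kcal/mol at ωB97M-V/def2-TZVP. Each can be set against the level that supplied the geometries. In electronic energy in the gas phase, the change from B3LYP-D3(BJ)/def2-SVP to ωB97X-D/def2-SVP//B3LYP-D3(BJ)/def2-SVP raises the barrier, counted from the reactant at its lowest located minimum, by 3.6 kcal/mol. Next, in electronic energy in the gas phase, the change from B3LYP-D3(BJ)/def2-SVP to ωB97X-D/6-311+G(d,p)//B3LYP-D3(BJ)/def2-SVP raises the barrier, counted from the reactant at its lowest located minimum, by 4.2 kcal/mol. Finally, in electronic energy in the gas phase, the change from B3LYP-D3(BJ)/def2-SVP to ωB97X-D/def2-TZVP//B3LYP-D3(BJ)/def2-SVP raises the barrier, counted from the reactant at its lowest located minimum, by 5.0 kcal/mol.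

The step leads to the bicyclic product. It ends with a reaction energy of -45.0 kcal/mol in electronic energy between the minima at the two ends of the path at ωB97M-V/def2-TZVP//B3LYP-D3(BJ)/def2-SVP in the gas phase. The path also carries a reaction energy of -42.6 kcal/mol in electronic energy between the minima at the two ends of the path at B3LYP-D3(BJ)/def2-SVP in the gas phase. The calculation also returns a reaction energy of -44.2 kcal/mol in electronic energy between the reactant and the product, each at its lowest located minimum at ωB97M-V/def2-TZVP//B3LYP-D3(BJ)/def2-SVP in the gas phase. The blind forecast of -36.0 kcal/mol for the reaction energy in electronic energy between the reactant and the product, each at its lowest located minimum at ωB97M-V/def2-TZVP//B3LYP-D3(BJ)/def2-SVP in the gas phase proved 8.2 kcal/mol too high.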